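Let us begin with what sits on the reacting carbons in `C/[C:9]([CH:5]=[CH2:1])=[C:4](/C)N`. C1 is an unsubstituted methylene end, C5 carries one hydrogen, C9 carries a methyl group, and C4 carries both a methyl group and the amino group. The four carbons run in a chain, C1 to C5 to C9 to C4, with double bonds drawn at the two ends of that chain. In the product `C[C:9]1=[CH:5][CH2:1][C:4]1(C)N` the same four carbons make a four-membered ring.

Four bonds change. C4-C1 forms and closes the ring. C4-C9 drops to a single bond, C9-C5 rises to a double bond, and C5-C1 drops to a single bond. C4 ends up saturated, still holding its methyl and amino groups.

What would one expect from the drawings alone? The forecaster reasoned that a small ring replaces an open conjugated chain, so the closure should cost energy overall. It reasoned that the transition state should therefore come late, with the two termini already near each other. On the height, the forecaster thought that the amino group on C4 is conjugated with the chain in the reactant and that this would be given up once C4 is saturated, which should raise the barrier. The forecaster argued that the lone pair on the rotating terminus could stabilise the twisted transition state, which would trim the barrier again. It judged the methyl groups to be a wash and expected a barrier that is still high. The forecaster pictured bond formation and twisting passing through a single saddle, so the path should have no intermediate.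

Now we walk along the path, and we need our conventions on the board. For the energies, what follows is electronic energy at B3LYP-D3(BJ)/def2-SVP in the gas phase wherever nothing else is named, with each barrier counted from the minimum at the reactant end of the path. For the bonds, the charges are IAO charges and the bond orders are of Wiberg's kind, in the IAO basis.

We watch the distance between the two termini, starting at the reactant end of the stretch. The calculation gives that at 1% of the stretch of the path in which the bonds change the electronic energy at B3LYP-D3(BJ)/def2-SVP in the gas phase is 21.5 kcal/mol above the minimum at the reactant end of the path, with C4-C1 at 2.67 Å (bond order 0.12).

Where is the top? The calculation places it this way: the transition state comes at 53% of the stretch of the path in which the bonds change. Its height comes out as a 37.0 kcal/mol barrier in electronic energy above the minimum at the reactant end of the path at B3LYP-D3(BJ)/def2-SVP in the gas phase. Beside it, on the same geometry, stands a 37.9 kcal/mol barrier in electronic energy above the minimum at the reactant end of the path at ωB97M-V/def2-TZVP//B3LYP-D3(BJ)/def2-SVP in the gas phase. On the height, the blind forecast of 40.0 kcal/mol for the barrier in electronic energy above the minimum at the reactant end of the path at B3LYP-D3(BJ)/def2-SVP in the gas phase came out 3.0 kcal/mol too high. On the position, the blind forecast that the transition state would be late does not hold: judged by how far the bond changes have come, the transition state is central.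

Beyond the top we look at the ring-closing bond again. The calculation gives that at 73% of the stretch of the path in which the bonds change the electronic energy at B3LYP-D3(BJ)/def2-SVP in the gas phase is 32.5 kcal/mol above the minimum at the reactant end of the path, with C4-C1 at 1.98 Å (bond order 0.71).

What remains is the shape of the path: the blind forecast that the path would run in one stage holds: along the path the bonds change in one stage.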